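`O=[c:1]1[o:2][c:7](-c2ccc(-c3ccccc3F)o2)[n:4][s:5]1`

Start with the groups you can read straight off the drawing. C7 bears a furan ring, attached through a furan carbon next to the furan oxygen. The other carbon next to that oxygen carries a benzene ring with a fluorine ortho to the ring junction. C1 bears an exocyclic oxygen as a carbonyl group, while N4 and S5 carry no substituent. Here is the reaction as drawn: `O=[c:1]1[o:2][c:7](-c2ccc(-c3ccccc3F)o2)[n:4][s:5]1>>O=[C:1]=[O:2].Fc1ccccc1-c1ccc([C:7]#[N+:4][S-:5])o1`.

As drawn, from left to right, this step is a loss of carbon dioxide from a 1,3,4-oxathiazol-2-one to a nitrile sulfide.

Now, what does the reactant's ring look like? It has five members: walking round it you pass C1, O2, C7, N4 and S5, then return to C1. O2 links the carbonyl carbon to C7, N4 is bonded to C7 on the other side, and S5 joins N4 to C1.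

Which bonds have to change? Two bonds break, C7-O2 and S5-C1. Those two cuts open the ring and split the molecule into two fragments. The fragment holding C1 and O2 keeps the carbonyl oxygen and leaves as carbon dioxide, in which C1-O2 rises to a double bond and C1 bears two doubly bound oxygens and nothing else. The other fragment is an open chain of C7, N4 and S5. C7 keeps its furan ring and is now triply bonded to N4, N4 bears a formal positive charge, and S5 stands at the end of the chain with a formal negative charge. And the furan and fluorinated benzene rings? They are drawn unchanged on both sides.

Barriers from the reactant at its lowest located minimum, in electronic energy, in the gas phase, on geometries optimised at B3LYP-D3(BJ)/def2-SVP.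

The barrier of this step: 42.4 kcal/mol at M06-2X/def2-TZVP; 43.4 kcal/mol at ωB97M-V/def2-TZVP; the move, +1.0 kcal/mol.

That move has a median of +1.1 kcal/mol in its class (170 steps computed alike) and runs from +0.7 kcal/mol to +1.2 kcal/mol in eight of ten: this step lies inside that span.

In eight of ten or more of these steps the class's median, added to the barrier at M06-2X/def2-TZVP, gave the barrier at ωB97M-V/def2-TZVP to within 0.4 kcal/mol: on a next step of the class computed alike allow for that much.

On this step itself 42.4 kcal/mol with the median added gives 43.5 kcal/mol, 0.1 kcal/mol from the 43.4 kcal/mol at ωB97M-V/def2-TZVP: within that allowance; without the median added the miss is 1.0 kcal/mol; this step is itself among the 170 steps counted.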